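`C[C@H:7]1[CH:3]=[C:1](c2ccc(Cl)cc2)[CH2:6][S:8]1(=O)=O`

One group is all that separates our two molecules, and it is the group on C1. We write them side by side: `C[C@H]1C=C(c2ccc(Cl)cc2)CS1(=O)=O` carries a 4-chlorophenyl group there, and `C[C@H]1C=C(F)CS1(=O)=O` carries a fluoro group. The methyl group, the sulfur with its two oxygens and the ring double bond stand in the same places in both. Each molecule has a ring of five atoms.

Now we label the reacting atoms in the 4-chlorophenyl case, and the fluoro case takes the same labels: `C[C@H:7]1[CH:3]=[C:1](c2ccc(Cl)cc2)[CH2:6][S:8]1(=O)=O>>C/[CH:7]=[CH:3]\[C:1](c1ccc(Cl)cc1)=[CH2:6].O=[S:8]=O`. Sulfur dioxide leaves, and an open-chain diene stays behind. C7-S8 breaks and C6-S8 breaks. C7-C3 rises to a double bond, C1-C6 rises to a double bond, and C3-C1 drops to a single bond.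

Where, then, does our group sit? C1 has no bond to S8. It stands next to C6, one of the two carbons that part from sulfur, and C7, the other one, lies beyond C3. Both ring bonds of C1 change their order, so the group rides on an atom inside the reacting stretch of the ring.

That leaves us with some open questions. How high is the barrier with each group? What happens at C6, right beside the change, and at C7, beyond C3? Where does each reaction end?

We begin with the barrier. Unless something else is named, an energy here is an electronic energy at ωB97M-V/def2-TZVP on geometries from B3LYP-D3(BJ)/def2-SVP in the gas phase, and a barrier is counted from the reactant at its lowest located minimum. For our pair, from the fluoro member to the 4-chlorophenyl member the barrier in electronic energy above the reactant at its lowest located minimum at ωB97M-V/def2-TZVP//B3LYP-D3(BJ)/def2-SVP in the gas phase goes up by 2.1 kcal/mol, from 36.2 kcal/mol to 38.3 kcal/mol.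

Let us turn to the two transition states. By bond order is meant the Wiberg bond order in the IAO basis, by charge the IAO charge, at B3LYP-D3(BJ)/def2-SVP. On the path from reactant to products, the transition state is central in both members. Across the reacting atoms, the two members are about the same in the mean share of their change in bond order that the two breaking bonds have made, the charge on C7 and the charge on S8, all at the transition state.

The group stands on C1, beside C6. The bonds to ask about are C6-S8 and then C7-S8. How do these two compare in the 4-chlorophenyl member? In the calculation, at the transition state of the 4-chlorophenyl member, C7-S8 is further along than C6-S8. How evenly do the bonds change in each member? We find that the synchronicity at the transition state of the fluoro member, 0.89, is larger than that at the transition state of the 4-chlorophenyl member, 0.80.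

What sits on C6, the carbon beside the group, as it parts from sulfur? Here the charge on C6 at the transition state of the fluoro member, -0.39 e, is more negative than that at the transition state of the 4-chlorophenyl member, -0.36 e.

Where does each step end? We take the diene and sulfur dioxide apart from each other, and the reaction energy in electronic energy between the separate, relaxed molecules of the two sides at ωB97M-V/def2-TZVP//B3LYP-D3(BJ)/def2-SVP in the gas phase for the fluoro member, 15.7 kcal/mol, is lower than that for the 4-chlorophenyl member, 20.5 kcal/mol.

A last comparison of the two barriers stays on the board: the barrier in electronic energy above the reactant at its lowest located minimum at B3LYP-D3(BJ)/def2-SVP in the gas phase for the fluoro member, 21.6 kcal/mol, is lower than that for the 4-chlorophenyl member, 23.8 kcal/mol.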